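The reactant `CC[C:5](=[O:7])/[C:1](Br)=[C:3](/C)[O:2][Si:4](C)(C)C` carries a trimethylsilyl group on O2, and O2 stands on C3, a carbon that also bears a methyl group and is joined by a double bond to C1. C1 holds a bromine atom and links this double bond to C5, the carbonyl carbon of a ketone whose oxygen is O7 and whose other substituent is an ethyl group. The product is `CC/[C:5]([O:7][Si:4](C)(C)C)=[C:1](\Br)[C:3](C)=[O:2]`. The step drawn here, read from left to right, is a 1,5-shift of a silyl group between the two oxygens of a silyl enol ether of a 1,3-dicarbonyl compound. Si4 passes from O2 to O7: the O7-Si4 bond forms and the O2-Si4 bond breaks. C5-C1 rises to a double bond, and C3-O2 rises to a double bond. O7-C5 drops to a single bond, and C1-C3 drops to a single bond. The product is again a silyl enol ether with a ketone, the two functions having exchanged sites: the ketone carbon C3 bears the methyl group and the enol ether carbon C5 bears the ethyl group. A barrier is counted from the reactant at its lowest located minimum; every structure stays as optimised in the gas phase; a solvent model changes the energy alone; every barrier here is an electronic energy at B3LYP-D3(BJ)/def2-SVP. This step's barrier is 9.6 kcal/mol in a conductor-like polarizable continuum model of acetonitrile and 9.3 kcal/mol in the SMD (solvation model based on density) continuum model of acetonitrile, and the shift is -0.3 kcal/mol. Looking at all 171 counted steps of this class, the barrier shifts by a median of -0.2 kcal/mol, in eight of ten steps by -0.3 kcal/mol to -0.2 kcal/mol; this step is one of the counted; it lies at the lower edge of that span. For a further step that belongs to this class, the class's rule gives that step's barrier in the SMD model of acetonitrile as the one in the conductor-like model of acetonitrile less 0.2 kcal/mol; the margin on that is 0.1 kcal/mol (so far does the span reach from its median); the margin tells how well the one model's barrier can stand in for the other's, nothing on either model's accuracy. On the present step 9.6 kcal/mol less 0.2 kcal/mol comes out at 9.4 kcal/mol; the calculation in the SMD model of acetonitrile gives 9.3 kcal/mol, a distance of 0.1 kcal/mol, inside the margin; had nothing been taken off, 0.3 kcal/mol would lie between the two.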